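The bonds to be made and broken stand in `[BH3-:1][NH3+:3].CN(C)c1ccc([CH:4]=[O:5])cc1>>[BH2:1][NH2:3].CN(C)c1ccc([CH2:4][OH:5])cc1`: H3-O5 forms, H1-C4 forms, H3-N3 breaks and B1-H1 breaks. As drawn, from left to right, this step is a transfer of two hydrogens from an amine borane to a carbonyl group. The amine borane `[BH3-:1][NH3+:3]` carries three hydrogens on boron B1 and three on nitrogen N3, with a formal negative charge on B1 and a formal positive charge on N3. The aldehyde `CN(C)c1ccc([CH:4]=[O:5])cc1` has C4 joined to a benzene ring, bearing one hydrogen and carrying O5 through a double bond. The ring carbon para to the one bearing C4 carries a dimethylamino group. In the same step, C4-O5 drops to a single bond. The products are `[BH2:1][NH2:3]`, in which B1 and N3 each bear two hydrogens and neither bears a formal charge, and the primary alcohol `CN(C)c1ccc([CH2:4][OH:5])cc1`, in which C4 now bears two hydrogens and O5 bears the former H3. Measured from the separated molecules, the two barriers share one level, B3LYP-D3(BJ)/def2-SVP in the gas phase, which also gave geometries and harmonic frequencies; in this class two molecules meet at the saddle point. The energy that vibrations keep at absolute zero, the zero-point energy, differs between starting point and saddle point: that difference is added to the electronic barrier. This step's barrier is 4.0 kcal/mol in electronic energy and 2.5 kcal/mol with zero-point energy: a correction of -1.5 kcal/mol. 39 steps of the class are counted: their median correction is -1.1 kcal/mol, and four of five run from -1.5 kcal/mol to -0.5 kcal/mol; this step's correction lies at the lower end of that range. To estimate a further step of this class, take 1.1 kcal/mol off its electronic barrier and expect to be within 0.6 kcal/mol, as for at least four in five counted steps. The rule's answer for this step is 2.9 kcal/mol, the calculated barrier 2.5 kcal/mol; they part by 0.4 kcal/mol: inside the margin.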